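How near can someone get to this transition state and its barrier by looking at the structures alone?

Let us begin with what the forecaster could see, and what it could not. It had the structures, the bonds that change, the level and the medium. It had no energy, no length and no bond order from the calculation. The reaction as drawn is `CCC[c:7]1[n:11][n:2][cH:6][n:4][n:5]1.CO[C:9]#[CH:10]>>CCC[C@:7]12[N:11]=[N:2][C@H:6]([N:4]=[N:5]1)[C:9](OC)=[CH:10]2`.

As drawn, from left to right, this step is a Diels-Alder reaction of an azine with an alkyne.

Partner A is `CCC[c:7]1[n:11][n:2][cH:6][n:4][n:5]1`, which bears N2, N4, N5, C6, C7 and N11, and partner B is `[CH:10]#[C:9]OC`, which bears C9 and C10.

Look at partner A on its own for a moment. It is a six-membered ring of four nitrogens and two carbons. The ring carbon C7 bears the propyl group, and the ring carbon C6 bears a hydrogen. In partner B a triple bond joins C9 and C10, with the methoxy group on C9 and a hydrogen on C10. Now read across the arrow. C7-C10 and C6-C9 form, and the flat ring becomes a bridged bicycle. In the product, C6 and C7 are bridgeheads joined by three two-atom bridges, and each bridge is drawn with a double bond: N5-N4, N11-N2 and C10-C9.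

What can one reason from that drawing? The forecaster reasoned that the nitrogen-rich ring should act as a poor donor and a good acceptor. It reasoned that the methoxy group would push electron density along the triple bond and make C10 the nucleophilic end. The strongest orbital contact was expected between C10 and a ring carbon, so C7-C10 should be the more advanced of the two new bonds. The forecaster thought that C6-C9 would trail and stay long at the transition state. The forecaster judged that a triple bond should be a somewhat reluctant partner. It argued that the donor substituent would make up a good deal of that reluctance. The forecaster inferred its figure for the barrier from that balance. The forecaster reasoned that a strongly exothermic addition should bring the transition state early along the path. The forecaster expected C7-C10 to be the leading bond at that point and C6-C9 the trailing one.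

Now we can go through the calculation item by item, and energies are given in enthalpy at ωB97M-V/def2-TZVP//B3LYP-D3(BJ)/def2-SVP in the gas phase and a barrier is counted from the complex of the two partners, unless something else is named. Among the frontier orbitals, the gap from the HOMO of partner B to the LUMO of partner A at B3LYP-D3(BJ)/def2-SVP, 3.7 eV, is smaller than the gap from the HOMO of partner A to the LUMO of partner B at B3LYP-D3(BJ)/def2-SVP, 7.8 eV.

Next, take the geometry of the saddle point, one new bond at a time. The optimised structure has a C7-C10 distance of 2.21 Å at the transition state. The forecast of 2.15 Å for C7-C10 was 0.06 Å too short, which counts as a hit. Across the ring, the same structure has a C6-C9 distance of 2.18 Å. The forecast of 2.58 Å for C6-C9 was 0.40 Å too long. For scale, the product end of the path has a C7-C10 distance of 1.50 Å at the product end of the path and a C6-C9 distance of 1.49 Å.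

Lengths tell only part of the story, so let us look at the bonding as well. Charges are IAO charges and bond orders are Wiberg bond orders in the IAO basis, at B3LYP-D3(BJ)/def2-SVP. The nitrogen-nitrogen bonds of the ring show an N5-N4 bond order of 1.58 at the transition state and an N11-N2 bond order of 1.58, and the two carbons of partner B show a C10-C9 bond order of 2.38. On the new bonds, the bond order of C7-C10 at the transition state, 0.30, and that of C6-C9, 0.29, are about the same. The two forming bonds have made 29% of their change in bond order on average at the transition state. The blind forecast that the transition state would be early holds: this is an early transition state.

That leaves the energies. On the cost of reaching the saddle-point shape, the electronic distortion energy of partner B at B3LYP-D3(BJ)/def2-SVP in the gas phase, 10.9 kcal/mol, is smaller than that of partner A, 16.7 kcal/mol. Between the two partners in those shapes, the calculation has an electronic interaction energy of -14.9 kcal/mol between the two distorted partners at the transition state at B3LYP-D3(BJ)/def2-SVP in the gas phase. The whole step comes with a -42.5 kcal/mol reaction energy between the minima at the two ends of the path, in enthalpy at ωB97M-V/def2-TZVP//B3LYP-D3(BJ)/def2-SVP in the gas phase. For the climb, one figure is a barrier of 12.6 kcal/mol above the separated molecules, in electronic energy at B3LYP-D3(BJ)/def2-SVP in the gas phase. The second figure is a barrier of 20.4 kcal/mol above the complex of the two partners, in enthalpy at ωB97M-V/def2-TZVP//B3LYP-D3(BJ)/def2-SVP in the gas phase. The blind forecast of 16.0 kcal/mol for the barrier in enthalpy above the complex of the two partners at ωB97M-V/def2-TZVP//B3LYP-D3(BJ)/def2-SVP in the gas phase was 4.4 kcal/mol too low.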